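The two substituents of the ring in `C[c:4]1[n:7][n:2](-c2cccc(OC(F)(F)F)c2)[c:1](=O)[o:3]1>>C[C:4]#[N+:7][N-:2]c1cccc(OC(F)(F)F)c1.O=[C:1]=[O:3]` are a methyl group on C4 and, on N2, a phenyl ring that bears a trifluoromethoxy group at the meta position. The step drawn here, read from left to right, is a loss of carbon dioxide from a 1,3,4-oxadiazol-2(3H)-one to a nitrile imine. The reactant is built on a five-membered ring of two carbons, two nitrogens and one oxygen. Read round the ring as drawn, C4 is doubly bonded to N7, N7 is singly bonded to N2, N2 to C1, C1 to O3, and O3 to C4. No atom of the ring carries a formal charge. C4 has three neighbours: the methyl carbon, N7 and O3. N7 bears no substituent, and its two neighbours are C4 and N2. N2 has three single bonds, to N7, to C1 and to the phenyl ring. C1 is a carbonyl carbon: beside N2 and O3 it carries an oxygen outside the ring, joined by a double bond. O3 bears no substituent and links C1 to C4. The bonds from the ring to the methyl group and to the phenyl ring change in no way, and the trifluoromethoxy group takes part in no bond change.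

Two bonds of the ring break: C4-O3 and N2-C1. Their loss divides the ring into two fragments, one of C1 and O3 with the carbonyl oxygen, the other of C4, N7 and N2 with their substituents. In the first fragment C1-O3 rises to a double bond, and C1 now stands between two double bonds to oxygen: this is carbon dioxide. In the second, C4-N7 rises to a triple bond. N7-N2 is drawn as a single bond on both sides of the arrow. The new open chain has a formal positive charge on N7 and a formal negative charge on N2, which is left with two neighbours, N7 and the phenyl ring.

Both barriers count from the reactant at its lowest located minimum, at B3LYP-D3(BJ)/def2-SVP, with geometries and harmonic frequencies of that level, as an ideal gas at 298.15 K and 1 atm; in this class one molecule passes through the saddle point. From electronic to Gibbs free energy a barrier adds three changes: zero-point energy, thermal enthalpy, and entropy times minus the temperature. 53.8 kcal/mol in electronic energy, 48.4 kcal/mol in free energy: a correction of -5.4 kcal/mol. The entropy term alone comes to -2.7 kcal/mol: a single molecule keeps its translation and nearly all its rotation on the way to the saddle point. 83 reactions of the class are counted: their median correction is -5.0 kcal/mol, and four of five run from -5.7 kcal/mol to -4.2 kcal/mol; here it lies inside that range. Among these reactions a correction of -5.0 kcal/mol brought the electronic barrier to the one in free energy, within a margin of 0.8 kcal/mol, in at least four cases in five. Here: 48.8 kcal/mol with the median correction, 48.4 kcal/mol by the calculation: 0.4 kcal/mol apart, inside the margin.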